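Start with what is drawn. Partner A is `[O:1]=[C:3](O)O`, which bears O1 and C3, and partner B is `[N:9]#[C:2]N`, which bears C2 and N9. C3 carries two hydroxyl groups next to its double bond to O1. C2 carries an amino group next to its triple bond to N9. The product `N[C:2]1=[N:9][O:1][C:3]1(O)O` is a four-membered ring, so both multiple bonds have to give something up. C3-C2 forms and O1-N9 forms. C3-O1 drops to a single bond, and C2-N9 drops to a double bond. The reacting atoms form a ring of four atoms at the saddle point.

What would one make of this from the structures alone? The forecaster reasoned that C3 and C2 are each the electrophilic end of their own molecule, so that the new carbon-carbon bond would join two centres that both want a nucleophile. It reasoned that O1 and N9 both bear lone pairs and would repel each other on approach. The amino and hydroxyl groups were expected to soften this mismatch without removing it. The forecaster thought that the closure of a small ring would add to the cost, and it expected a very demanding climb. It expected the carbon termini to bond more readily, while the oxygen-nitrogen contact should stay longer at the saddle point.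

Now the geometry. The optimised saddle point has lengths of 1.77 Å for C3-C2 and 2.04 Å for O1-N9 at the transition state. For the carbon-carbon contact, the forecast of 1.90 Å for C3-C2 is 0.13 Å longer than the calculated value and counts as a hit. The forecast of 2.05 Å for O1-N9 is 0.01 Å longer than the calculated value and counts as a hit.

How far has each bond come? A note on definitions: charges are IAO charges and bond orders are Wiberg bond orders in the IAO basis, at B3LYP-D3(BJ)/def2-SVP. In these terms C3-C2 has covered 57% of the way to its product bond order at the transition state, and O1-N9 has covered 39% of the way to its product bond order. On the relative progress of the pair, the blind forecast that C3-C2 would be further along than O1-N9 at the transition state holds: C3-C2 is further along than O1-N9 at the transition state. As to position along the path, the saddle point is central, and the path has a single stage.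

What does bending the two molecules cost? Convention for my energies: what follows is electronic energy at ωB97M-V/def2-TZVP on geometries from B3LYP-D3(BJ)/def2-SVP in the gas phase wherever nothing else is named, with each barrier counted from the separated molecules. The decomposition says that the 29.0 kcal/mol of electronic energy to distort partner A, the 21.7 kcal/mol of electronic energy to distort partner B and the electronic interaction energy of 35.9 kcal/mol between them add up to the barrier of 86.6 kcal/mol in electronic energy above the separated molecules at B3LYP-D3(BJ)/def2-SVP in the gas phase.

How high is the climb at the reference level? The calculation gives a 92.4 kcal/mol barrier in electronic energy above the separated molecules at ωB97M-V/def2-TZVP//B3LYP-D3(BJ)/def2-SVP in the gas phase. Concerning that height, the blind forecast of 48.0 kcal/mol for the barrier in electronic energy above the separated molecules at ωB97M-V/def2-TZVP//B3LYP-D3(BJ)/def2-SVP in the gas phase lies 44.4 kcal/mol under the calculated value.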